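`CS[C:1](=[S:7])[O:2][C:5]1([CH3:3])CCCC1`

Which bonds change in this step, and where does the step stand among the steps of its class? The oxygen O2 sits between two carbons: C1, which bears a methylthio group and is double-bonded to the sulfur S7, and C5, a carbon of a cyclopentane ring that also carries the methyl group C3. This reactant is `CS[C:1](=[S:7])[O:2][C:5]1([CH3:3])CCCC1`, and the products as drawn are `CS[C:1]([SH:7])=[O:2]` and `C1CC[C:5](=[CH2:3])C1`. As drawn, from left to right, this step is a Chugaev elimination. The sulfur-containing product is a carbonyl compound with the methylthio group on C1 and a thiol sulfur, S7, beside it. The other product is the hydrocarbon methylenecyclopentane. H3, one of the three hydrogens of the methyl group in the reactant, passes from C3 to S7: H3-S7 is the new bond, and C3-H3 is lost. C5-O2 breaks, and this cut parts the two product molecules. C3-C5 rises to a double bond, with C3 as the methylene end on the ring carbon C5. O2-C1 rises to a double bond, and C1-S7 drops to a single bond. At the transition state, the reacting atoms form a ring of six atoms. Reaction energies are differences between the separate, relaxed molecules of the two sides; the two levels differ in how the energy is computed, not in the structures: the geometries are those of B3LYP-D3(BJ)/def2-SVP; the comparison is of electronic energies in the gas phase. For this step the calculation gives a reaction energy of 15.1 kcal/mol at M06-2X/def2-TZVP and of 14.4 kcal/mol at ωB97M-V/def2-TZVP: a shift of -0.7 kcal/mol. Over 148 counted steps of this class, the shift has a median of -0.8 kcal/mol, eight of ten from -1.5 kcal/mol to -0.3 kcal/mol; this step, one of those counted, lies inside that span. On a further step of the class, the class's rule gives that step's reaction energy at ωB97M-V/def2-TZVP as the one at M06-2X/def2-TZVP less 0.8 kcal/mol, give or take 0.7 kcal/mol, that span's farthest reach from its median; it is the shift's spread that the margin measures: how near either level comes to the true value is another matter. Worked on this step, 15.1 kcal/mol less 0.8 kcal/mol makes 14.3 kcal/mol; at ωB97M-V/def2-TZVP the calculation gives 14.4 kcal/mol, a gap of 0.1 kcal/mol, inside the margin.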